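`C[c:8]1[cH:3][c:9]([OH:4])[n:6][nH:5]1`

Three bonds carry this step. O4-N6 forms, C9-O4 breaks, and N6-N5 breaks. The starting material is `C[c:8]1[cH:3][c:9]([OH:4])[n:6][nH:5]1`, a five-membered ring with a methyl group on C8 and a hydroxyl group on C9. In the ring, C8 is joined to C3, C3 to C9, C9 to N6, N6 to N5, and N5 to C8. The hydroxyl oxygen O4 leaves C9 and lands on the neighbouring atom N6. Cutting N6-N5 opens the ring, so the product `C[C:8]([CH:3]=[C:9]=[N:6][OH:4])=[NH:5]` is an open chain. N5 stays on C8, and the drawn structure has a double bond there. C3-C9 rises to a double bond in the drawing, and C3-C8 drops to a single bond. At the other end of the chain N6 now bears the hydroxyl group. At the saddle point the reacting atoms form a ring of six atoms.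

For somebody who makes molecules, the plain questions come next. How high is the climb for a step that opens a ring and moves an oxygen from carbon to nitrogen in one go? And how much does the answer depend on the method chosen for the energy? The saddle point and the minima on both sides were optimised once, and the other methods are energies taken on those structures.

A word on conventions is needed now: the level is B3LYP-D3(BJ)/def2-SVP in the gas phase and the energies are given in electronic energy, unless something else is named; a barrier is counted from the minimum at the reactant end of the path.

For the climb at the geometry's own level the calculation gives a barrier of 114.7 kcal/mol in electronic energy above the minimum at the reactant end of the path at B3LYP-D3(BJ)/def2-SVP in the gas phase. With the dispersion correction left out the calculation gives a barrier of 114.3 kcal/mol in electronic energy above the minimum at the reactant end of the path at B3LYP/def2-SVP//B3LYP-D3(BJ)/def2-SVP in the gas phase. With the other functional and its own basis set the calculation gives a barrier of 110.7 kcal/mol in electronic energy above the minimum at the reactant end of the path at ωB97M-V/def2-TZVP//B3LYP-D3(BJ)/def2-SVP in the gas phase.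

What does the ring opening cost from end to end? The geometry's own level gives a reaction energy of 68.3 kcal/mol in electronic energy between the minima at the two ends of the path at B3LYP-D3(BJ)/def2-SVP in the gas phase. The calculation then gives a reaction energy of 67.5 kcal/mol in electronic energy between the minima at the two ends of the path at B3LYP/def2-SVP//B3LYP-D3(BJ)/def2-SVP in the gas phase. The third method gives a reaction energy of 68.3 kcal/mol in electronic energy between the minima at the two ends of the path at ωB97M-V/def2-TZVP//B3LYP-D3(BJ)/def2-SVP in the gas phase.

Now the shifts of the barrier, in the same order of methods. According to the calculation, going from B3LYP-D3(BJ)/def2-SVP to B3LYP/def2-SVP//B3LYP-D3(BJ)/def2-SVP, in electronic energy in the gas phase, moves the barrier, counted from the minimum at the reactant end of the path, by 0.4 kcal/mol, which counts as about the same. According to the calculation, going from B3LYP-D3(BJ)/def2-SVP to ωB97M-V/def2-TZVP//B3LYP-D3(BJ)/def2-SVP, in electronic energy in the gas phase, lowers the barrier, counted from the minimum at the reactant end of the path, by 3.9 kcal/mol.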